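Read the reactant `Clc1ccc([C@@H:9]([CH2:5][CH:6]=[CH2:8])[CH:1]=[CH2:4])cc1` atom by atom. C9 is the branching carbon: it bears the chlorophenyl ring, the vinyl group made of C1 and C4, and the allyl chain that runs through C5 and C6 to C8. The chlorine sits at the opposite end of the ring from C9. In the product `Clc1ccc(/[CH:9]=[CH:1]/[CH2:4][CH2:8][CH:6]=[CH2:5])cc1` the ring still hangs on C9, and the chain has been re-joined end to end.

Which bonds must change? C5-C9 breaks and C8-C4 forms. C9-C1 rises to a double bond next to the aryl ring, and C6-C5 rises to a double bond at the chain's end. C1-C4 drops to a single bond, and C8-C6 drops to a single bond too. The reacting atoms form a ring of six atoms at the transition state, and its shape is a boat.

What would one expect from the structures alone? The forecaster reasoned that the aryl group on C9 should stabilise radical or allyl-type character at that carbon. It reasoned that the bond from C9 to C5 should therefore stretch sooner than the new bond closes. The forecaster expected a single passage over one barrier with no intermediate. The forecaster thought that the conjugation won in the product should make the step exothermic, yet it expected the transition state to be central. For the height, the forecaster assumed a boat arrangement to cost more than a chair would, and it expected the aryl group to take some of that cost away again.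

Now the path itself, with two conventions stated once. For the energies, what follows is electronic energy at B3LYP-D3(BJ)/def2-SVP in the gas phase wherever nothing else is named, with each barrier counted from the minimum at the reactant end of the path. For the bonds, the bond orders are of Wiberg's kind, in the IAO basis.

Where do the two sigma bonds stand on the way up? In the calculation, at 25% of the stretch of the path in which the bonds change the electronic energy at B3LYP-D3(BJ)/def2-SVP in the gas phase is 28.2 kcal/mol above the minimum at the reactant end of the path, with C8-C4 at 2.59 Å (bond order 0.10), C5-C9 at 2.00 Å (0.66).

Where is the top, and how is it placed among the bond changes? The saddle point is found where the transition state lies at 49% of the stretch of the path in which the bonds change. On its placement, the blind forecast that the transition state would be central holds: judged by how far the bond changes have come, the transition state is central.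

What does the far side look like? The same two bonds are the ones to watch, now with their roles exchanged. On the descent, at 73% of the stretch of the path in which the bonds change the electronic energy at B3LYP-D3(BJ)/def2-SVP in the gas phase is 27.0 kcal/mol above the minimum at the reactant end of the path, with C8-C4 at 2.04 Å (bond order 0.67), C5-C9 at 2.51 Å (0.11).

Do the two bonds change one after the other? The blind forecast that C5-C9 would change before C8-C4 along the path holds: along the path C8-C4 lags behind C5-C9.

Is there any resting place between the ends? Regarding the profile as a whole, the forecast that the path would run in one stage holds: the path runs in one stage.

How high is the climb? The path's own level yields a barrier of 33.9 kcal/mol in electronic energy above the minimum at the reactant end of the path at B3LYP-D3(BJ)/def2-SVP in the gas phase. On the same geometries the second functional returns a barrier of 43.3 kcal/mol in electronic energy above the minimum at the reactant end of the path at ωB97M-V/def2-TZVP//B3LYP-D3(BJ)/def2-SVP in the gas phase. As for the height, the blind forecast of 37.0 kcal/mol for the barrier in electronic energy above the minimum at the reactant end of the path at B3LYP-D3(BJ)/def2-SVP in the gas phase came out 3.1 kcal/mol too high.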